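`CC[C@H:1]([CH2:7]C(F)(F)F)[O:3][C:6](SC)=[S:9]>>CC/[CH:1]=[CH:7]/C(F)(F)F.CS[C:6](=[O:3])[SH:9]`

`CCOC(=O)[CH2:7][C@@H:1](CC)[O:3][C:6](SC)=[S:9]>>CCOC(=O)/[CH:7]=[CH:1]/CC.CS[C:6](=[O:3])[SH:9]`

The two reactions drawn here belong to one class: read from left to right, each is a Chugaev elimination.

The trifluoromethyl member and the ethoxycarbonyl member differ at one place: C7 carries a trifluoromethyl group in the one and an ethoxycarbonyl group in the other. Each reactant is a methyl xanthate of a secondary alcohol. C1 carries an ethyl group and a hydrogen, and it is joined to C7 and to O3. O3 is joined to C6, the thiocarbonyl carbon, which bears the double-bonded sulfur S9 and a methylthio group. C7 is a methylene carbon, and H7 is one of its two hydrogens.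

In both reactions S9 takes up H7: H7-S9 forms, while H7-C7 and C1-O3 break. The reacting atoms form a ring of six atoms at the transition state. C7-C1 rises to a double bond, O3-C6 rises to a double bond, and C6-S9 drops to a single bond. The changed group sits directly on C7, an atom that gives up a bond to H7.

Each reaction gives two products. One is an alkene with the ethyl group on C1 and the changed group on C7, drawn trans across the new double bond. The other is the same in both: C6 now holds O3 as a carbonyl oxygen, the methylthio group, and S9 as a thiol sulfur bearing the former H7.

At 1.0 kcal/mol or less a gap counts as too close to call; the geometries come from the gas phase for both media; either member's barrier starts from the reactant at its lowest located minimum; the kind of energy and the level stay the same throughout: electronic energy, at B3LYP-D3(BJ)/def2-SVP.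

In the gas phase the barrier is 37.4 kcal/mol for the trifluoromethyl member and 34.3 kcal/mol for the ethoxycarbonyl member: the ethoxycarbonyl member has the lower barrier, by 3.1 kcal/mol.

For the trifluoromethyl member the barrier in a conductor-like polarizable continuum model of toluene is 36.8 kcal/mol, for the ethoxycarbonyl member it is 33.6 kcal/mol; the gap is 3.2 kcal/mol, and the lower barrier is the ethoxycarbonyl member's.

From the gas phase to the conductor-like model of toluene the trifluoromethyl member's barrier moves by -0.6 kcal/mol and the ethoxycarbonyl member's by -0.7 kcal/mol; the gap between the two, counted as the ethoxycarbonyl member's barrier less the trifluoromethyl member's, changes from -3.1 kcal/mol to -3.2 kcal/mol, by 0.1 kcal/mol.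

Taking the counted pairs of the class together, 119 pairs of 134 reactions, the sizes of the moves have these medians: 0.8 kcal/mol for a barrier, 0.3 kcal/mol for a gap; for eight of ten gaps the move is 0.6 kcal/mol or less; the order that is called in the gas phase, in 86 pairs, stands in the conductor-like model of toluene in 80, is turned round in none and is too close to call in 6; this pair is one of those counted.

Turning to a further pair of the class, what the gap is in the gas phase serves as the estimate in the conductor-like model of toluene, and eight of ten stay within 0.6 kcal/mol of that; a single barrier is another matter: its median move, 0.8 kcal/mol, is at least twice the gap's, 0.3 kcal/mol; the 0.6 kcal/mol comes from the spread of the gaps' moves and says nothing of the error of the continuum model.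

For this pair the gap's move is 0.1 kcal/mol: within the 0.6 kcal/mol that covers eight cases of ten; and the order stands: the lower barrier is the ethoxycarbonyl member's in the gas phase and in the conductor-like model of toluene.

How often such an estimate holds was counted on some computed cases of the class; for further cases it may hold less often.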